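Begin with nothing but the drawing: `c1cc[c:2]([C:6](=[O:9])[N-:4][Br:5])nc1>>c1cc[c:2]([N:4]=[C:6]=[O:9])nc1.[Br-:5]`. The ring is six-membered and holds one nitrogen. C2 is the ring carbon beside that nitrogen, and on the left it carries the carbonyl carbon C6. C6 holds O9 by a double bond and is joined to N4, which bears the negative charge and the bromine Br5. On the right C2 carries N4, C6 stands between N4 and O9, and Br5 is a free bromide ion. So C2-N4 forms, C2-C6 breaks and N4-Br5 breaks, while C6-N4 rises to a double bond. C2 trades one neighbour for another, and N4 loses one neighbour and gains another.

The step drawn here, read from left to right, is a Hofmann rearrangement of an N-haloamide anion to an isocyanate and a halide ion.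

A name is a label and proves nothing about the path, so ask the atoms. The ground rules of the calculation come next. The level is B3LYP-D3(BJ)/ma-def2-SVP (with p functions on hydrogen) in a conductor-like polarizable continuum model of water and the energies are given in electronic energy, unless something else is named; a barrier is counted from the minimum at the reactant end of the path; the geometries were optimised in that medium too. Further, the bond orders are of Wiberg's kind, in the IAO basis.

How far does N4 stand from C2, and how far from Br5? 2% into the stretch of the path in which the bonds change, the electronic energy at B3LYP-D3(BJ)/ma-def2-SVP (with p functions on hydrogen) in a conductor-like polarizable continuum model of water stands at 4.8 kcal/mol above the minimum at the reactant end of the path; C2-N4 is 2.30 Å long (bond order 0.05), C2-C6 is 1.56 Å long (0.87), N4-Br5 is 2.10 Å long (0.84).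

Where on that stretch does the transition state lie? The transition state lies at 38% of the stretch of the path in which the bonds change. Which lengths and bond orders do C2, N4 and Br5 show there? 38% into the stretch of the path in which the bonds change, the electronic energy at B3LYP-D3(BJ)/ma-def2-SVP (with p functions on hydrogen) in a conductor-like polarizable continuum model of water stands at 15.0 kcal/mol above the minimum at the reactant end of the path; C2-N4 is 1.95 Å long (bond order 0.32), C2-C6 is 1.64 Å long (0.62), N4-Br5 is 2.54 Å long (0.33). How does that position look when the bonds themselves are the yardstick? Judged by how far the bond changes have come at the transition state, 42% on average (under 40% early, over 60% late), the transition state is central; the per cent of the stretch says where it lies on the way, which is another measure.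

And how high is the saddle point? The climb comes out as a 15.0 kcal/mol barrier in electronic energy above the minimum at the reactant end of the path at B3LYP-D3(BJ)/ma-def2-SVP (with p functions on hydrogen) in a conductor-like polarizable continuum model of water. Beside it stands a 19.0 kcal/mol barrier in electronic energy above the minimum at the reactant end of the path at ωB97M-V/def2-TZVP//B3LYP-D3(BJ)/ma-def2-SVP (with p functions on hydrogen) in a conductor-like polarizable continuum model of water.

Is N4-Br5 ahead of C2-N4 at that saddle point? N4-Br5 is further along than C2-N4 at the transition state. And of C2-C6? At the transition state, N4-Br5 is further along than C2-C6.

Along the path, does N4-Br5 change ahead of the two bonds at C2? Along the path N4-Br5 changes before C2-N4, and along the path N4-Br5 changes before C2-C6. Do C2-C6 and C2-N4 part company along the path? Along the path C2-C6 and C2-N4 change together. Along the path the bonds change in one stage.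

What remains of C2-C6 and N4-Br5 at the close of the stretch? 100% into the stretch of the path in which the bonds change, the electronic energy at B3LYP-D3(BJ)/ma-def2-SVP (with p functions on hydrogen) in a conductor-like polarizable continuum model of water stands at 28.6 kcal/mol below the minimum at the reactant end of the path; C2-N4 is 1.43 Å long (bond order 0.95), C2-C6 is 2.14 Å long (0.05), N4-Br5 is 3.08 Å long (0.01). At 100% of that stretch the path is not yet at its end: the energy there lies 17.7 kcal/mol above the minimum at the product end of the path. For the step, the calculation returns a reaction energy in electronic energy between the minima at the two ends of the path at B3LYP-D3(BJ)/ma-def2-SVP (with p functions on hydrogen) in a conductor-like polarizable continuum model of water that comes to -46.3 kcal/mol.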